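`C=CC[N:9]=[N+:1]=[N-:8].NC(=O)[CH:4]=[CH2:2]`

Two bonds have to be made here: N9-C2 forms and N8-C4 forms. Nothing is cut outright. The azide `C=CC[N:9]=[N+:1]=[N-:8]` carries its allyl group on N9, with N1 in the middle of the three nitrogens and N8 at the free end. The acrylamide `NC(=O)[CH:4]=[CH2:2]` has its methylene end at C2 and the carbon that bears the amide group at C4. So the substituted nitrogen meets the methylene carbon, and the terminal nitrogen meets the carbon next to the amide. As drawn, C2-C4 drops to a single bond, and so does N9-N1. The product `C=CCN1C[C@H](C(N)=O)N=N1` is a five-membered ring holding three nitrogens and two carbons, with the allyl group still on nitrogen and the amide on the new stereocentre. At the saddle point the reacting atoms form a ring of five atoms, with the amide carbonyl group s-cis to the reacting C2-C4 double bond.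

The saddle point, the two separate starting molecules and the product were all optimised at B3LYP-D3(BJ)/def2-SVP in the gas phase. The other levels are single points on those geometries. What I want to know as a bench chemist reading a paper is simple. How high is the barrier at the level that found the geometries? What number does each other level put on this saddle point? And how does the energy of the whole reaction come out?

One convention to start with: what follows is electronic energy at B3LYP-D3(BJ)/def2-SVP in the gas phase wherever nothing else is named, with each barrier counted from the separated molecules. For the approach of the two molecules the calculation finds a barrier of 6.6 kcal/mol in electronic energy above the separated molecules at B3LYP-D3(BJ)/def2-SVP in the gas phase. The ring closure as a whole has a reaction energy in electronic energy between the separate, relaxed molecules of the two sides at B3LYP-D3(BJ)/def2-SVP in the gas phase that comes to -32.2 kcal/mol.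

Next, the level with the dispersion term kept and the other basis set. This single point yields a barrier of 12.0 kcal/mol in electronic energy above the separated molecules at B3LYP-D3(BJ)/def2-TZVP//B3LYP-D3(BJ)/def2-SVP in the gas phase. As for the shift, going from B3LYP-D3(BJ)/def2-SVP to B3LYP-D3(BJ)/def2-TZVP//B3LYP-D3(BJ)/def2-SVP, in electronic energy in the gas phase, raises the barrier, counted from the separated molecules, by 5.4 kcal/mol. The product side here shows a reaction energy in electronic energy between the separate, relaxed molecules of the two sides at B3LYP-D3(BJ)/def2-TZVP//B3LYP-D3(BJ)/def2-SVP in the gas phase that comes to -24.1 kcal/mol.

The remaining level comes now. Computed there is a barrier of 14.1 kcal/mol in electronic energy above the separated molecules at B3LYP/6-31G(d)//B3LYP-D3(BJ)/def2-SVP in the gas phase, alongside a reaction energy in electronic energy between the separate, relaxed molecules of the two sides at B3LYP/6-31G(d)//B3LYP-D3(BJ)/def2-SVP in the gas phase that comes to -26.2 kcal/mol. Set against the geometry's own level, going from B3LYP-D3(BJ)/def2-SVP to B3LYP/6-31G(d)//B3LYP-D3(BJ)/def2-SVP, in electronic energy in the gas phase, raises the barrier, counted from the separated molecules, by 7.5 kcal/mol.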